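How high is the barrier when an iridium hydride complex delivers hydrogen to an aldehyde? The drawing sets that complex beside a pyridine aldehyde: `N#Cc1ccc([CH:5]=[O:1])nc1SCc1c(Cl)cccc1Cl.[IrH+:4]<-1<-2<-3<-4<-5([N:3](CC[NH2:7]1)S(=O)(c1ccc(C)cc1)=O)<-[c]1([c]5(C)[c]4(C)[c-]3([c]12C)C)C>>N#Cc1ccc([CH2:5][OH:1])nc1SCc1c(Cl)cccc1Cl.[Ir+:4]<-1<-2<-3<-45(<-[c]6(C)[c]1(C)[c]4(C)[c-]2(C)[c]63C)[NH:7]CC[N:3]5S(=O)(c1ccc(cc1)C)=O`. As drawn, the step is a transfer of two hydrogens, one from iridium and one from nitrogen, to a carbonyl group. At the start Ir4 bears pentamethylcyclopentadienyl and a tosylated ethylenediamine. Two carbons link N3 to N7, both nitrogens hold Ir4, and together they form a ring with the metal; H4 sits on Ir4 and H7 on N7. The aldehyde carbon C5 carries O1 and joins the pyridine ring next to its nitrogen, and that ring also bears a nitrile group and a sulfur linked to a dichlorobenzyl group. The charges drawn on the metal and on its ring cancel, and the complex is neutral. The two drawn molecules make up one complex at the start and at the end. The source of both energies and geometries is a neural network potential, OrbMol v2. In the drawing C5-H4 and O1-H7 form, and Ir4-H4 and N7-H7 break.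

The forecaster saw the drawing, the kind of step, the method and a note on the starting form, but no number. The forecaster took the step as one concerted outer-sphere delivery, with H4 leaving the electron-rich metal as hydride for C5 while the acidic H7 on N7 went to O1, and with no prior attachment of the aldehyde to the metal. It reasoned that the pentamethylcyclopentadienyl ring made H4 strongly hydridic, and that the sulfonyl group on N3 helped the metal accept electrons from N7 afterwards. The forecaster judged the aldehyde carbon unhindered and very electrophilic, drained by the nitrile group and the ring nitrogen, and it reasoned that this pointed to a low barrier and an early saddle point, although some hydrogen-bond stabilisation in the bound start had to be given up. It judged the step downhill, reasoning that strong carbon-hydrogen and oxygen-hydrogen bonds were paid for with a carbonyl pi bond and the metal hydride, and that the alcohol stayed hydrogen-bonded to N7. At the saddle point the forecaster had hydride transfer running ahead of proton transfer, with the hydride still far from C5 and only a little stretched away from Ir4.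

OrbMol v2 was fitted to ωB97M-V/def2-TZVPD; a small network taught at this level on similar steps corrected the electronic energies. Zero-point energy is left out of the electronic energies, and a hydrogen moves in this step. Gas-phase electronic energy is meant, measured from the starting minimum. The step passes through a saddle point 11.3 kcal/mol above the start. Just one starting arrangement and conformer of the partners was followed. The guess for the barrier, 7.0 kcal/mol, proved 4.3 kcal/mol too low. Counted from the start, the final form is 4.1 kcal/mol lower. For end minus start the forecast came to -8.0 kcal/mol, 3.9 kcal/mol too low. The final form faces 15.4 kcal/mol for the reverse step. At the saddle point the hydride lies nearer to carbon than to the metal but still bridges both, and the proton is on the move. At the top of the barrier C5-H4 is 1.21 Å, in the final form 1.09 Å. On C5-H4 in the transition state the forecaster offered 1.62 Å, which is 0.41 Å too long. In the starting form Ir4-H4 is 1.59 Å, at the top of the barrier 1.90 Å. For Ir4-H4 in the transition state the guess was 1.70 Å, 0.20 Å too short. N7-H7 is 1.02 Å in the starting form and 1.14 Å at the top of the barrier, and O1-H7 is 0.98 Å in the final form. The saddle-point length of O1-H7 is left out, as the method fixes it less well. The angle N7-H7-O1 measures 165° at the top of the barrier. O1-C5 runs from 1.21 Å in the starting form to 1.32 Å at the top of the barrier and to 1.41 Å in the final form. At the top of the barrier Ir4-N7 measures 2.11 Å; it is 2.15 Å in the starting form and 1.99 Å in the final form. Ir4-N3 is 2.13 Å in the starting form, 2.08 Å at the top of the barrier and 2.01 Å in the final form. Only this one step of the cycle was calculated.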